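`C1C[C@@:4]([C:1]([NH:6][c:3]2cc3c(c[c:8]2C)C(C)(C)CCC3(C)C)=[O:2])([O:5]c2c(C)c(C)c(O)c(C)c21)C`

Each half of this molecule is a benzene ring fused to a saturated ring. In the first half, the saturated ring contains the ether oxygen O5, and its benzene ring carries a hydroxyl group and methyl groups. In the other half, the saturated ring is all carbon, and paired methyl groups sit on each of its carbons attached to the benzene ring. An amide links the halves: the carbonyl carbon C1 is bonded to the ring carbon C4, which also bears a methyl group and O5, and to N6, which bears H6 and the benzene carbon C3. The neighbouring ring carbon C8 carries a methyl group. The structure is `C1C[C@@:4]([C:1]([NH:6][c:3]2cc3c(c[c:8]2C)C(C)(C)CCC3(C)C)=[O:2])([O:5]c2c(C)c(C)c(O)c(C)c21)C`. The moving part is C1-N6, the link between the carbonyl carbon and the amide nitrogen. The motion is a rotation about the bond from carbon to nitrogen of an N-aryl amide. In the form it leaves H6 stands on the side of O2, and in the form it reaches C3 does.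

The forecaster read the start as the less favoured arrangement, with the aryl carbon C3 on the same side as the crowded quaternary carbon C4, and judged that the motion ran downhill. It reasoned that the end gained relief from the clash between the bulky ring, with its ortho methyl, and the fully substituted C4, and gained a weak contact between H6 and O5 as well. It took the preference of an ordinary anilide as a baseline and supposed that the tertiary centre and the contact roughly doubled it. For the barrier, it began from the cost of breaking the overlap between the nitrogen lone pair and the carbonyl in a simple amide. It reasoned that the aryl group competed for that lone pair and trimmed the cost, even with the ortho methyl twisting the ring, and it then subtracted the strain already held in the start. At the saddle point it pictured the nitrogen pyramidalising and the lone pair leaving the carbonyl, so that C1-N6 lost its partial double bond character and stretched toward a single bond.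

Both energies and geometries stem from OrbMol v2, which is a neural network potential. The calculation follows the step from minimum through saddle point to minimum. C1-N6 goes from 1.36 Å through 1.43 Å at the saddle point to 1.36 Å. The forecast of 1.44 Å for the axis at the transition state was 0.01 Å too long. Barriers start from the first minimum, in gas-phase electronic energy, where nothing else is named. The path crosses a saddle point 12.8 kcal/mol above the start in electronic energy. The path started from one starting conformer. The guess of 12.0 kcal/mol for the barrier in electronic energy turned out 0.8 kcal/mol too low. Vibrational terms give 12.3 kcal/mol as the free energy of activation at 298 K (low modes after Grimme). The step ends 2.7 kcal/mol below its start in electronic energy. In free energy at 298 K the end lies at -3.6 kcal/mol against the start. On the end minus the start in electronic energy the forecaster gave -6.0 kcal/mol, which is 3.3 kcal/mol too low. The profile also yields 15.5 kcal/mol in electronic energy for the reverse step. In the form it leaves the contact H6···O5 is 3.8 Å, at the saddle point 2.9 Å, in the form it reaches 2.1 Å. A turn about C3-N6 comes with the motion. The departure from flat about C3-N6 runs from about 50° through about 25° in the transition structure to about 30°. The sum of the three bond angles at N6 moves from 358° through about 340° in the transition structure to 359°. The dihedral angle O2-C1-N6-H6 is about 5° in the form it leaves, 114° at the saddle and about 175° in the form it reaches. The dihedral angle O2-C1-N6-C3 moves from about -160° in the form it leaves to -115° in the transition state and to about 5° in the form it reaches. The potential was built to copy ωB97M-V with def2-TZVPD. At the saddle point both groups on N6 lean away from O2, one on each face of the carbonyl plane. Only one of the two paths over the top was calculated.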